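Which bonds have to be made and broken in `FC(F)(F)[C:8]#[N+:7][O-:6].O=C/[CH:5]=[CH:2]/C(F)(F)F>>O=C[C@H:5]1[O:6][N:7]=[C:8](C(F)(F)F)[C@@H:2]1C(F)(F)F`, and what barrier does the calculation give for that step?

As drawn, from left to right, this step is a 1,3-dipolar cycloaddition of a nitrile oxide to an alkene.

Two bonds have to be made: C8-C2 and O6-C5. No bond is lost altogether, but two multiple bonds give up order: C8-N7 drops to a double bond, and C2-C5 drops to a single bond.

Now look at what carries those atoms. The nitrile oxide `[O-:6][N+:7]#[C:8]C(F)(F)F` has its three reacting atoms in a row: C8, N7, O6. C8 bears a trifluoromethyl group and is joined to N7 by a triple bond. N7 has a formal positive charge, and O6, at the end of the row, has a formal negative charge.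

The aldehyde `O=C/[CH:5]=[CH:2]/C(F)(F)F` has a carbon-carbon double bond right next to its carbonyl group. The two alkene carbons are C5 and C2. C5 bears one hydrogen and the aldehyde group; C2 bears one hydrogen and a trifluoromethyl group. These two substituents are drawn trans across the double bond. The carbonyl group itself takes no part in the bond changes as drawn.

The labels fix which ends meet. O6 joins the carbon that bears the aldehyde group, and C8 joins C2, so the two carbons with trifluoromethyl groups end up as neighbours.

What is new in the product `O=C[C@H:5]1[O:6][N:7]=[C:8](C(F)(F)F)[C@@H:2]1C(F)(F)F` is a five-membered ring of C5, O6, N7, C8 and C2. It carries no formal charges, and C2 and C5 are now drawn as stereocentres.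

Electronic energies in the gas phase, barriers from the separated molecules; both levels on geometries from B3LYP-D3(BJ)/def2-SVP.

4.0 kcal/mol at B3LYP-D3(BJ)/def2-SVP, 9.2 kcal/mol at B3LYP-D3(BJ)/def2-TZVP: this step's barrier moves by +5.2 kcal/mol between the two.

For that change the class's median is +2.9 kcal/mol over 1,453 steps computed alike; eight of ten lie between +2.1 kcal/mol and +4.0 kcal/mol; this step lies over the upper end of that span.

A next step of this class computed alike: its barrier at B3LYP-D3(BJ)/def2-SVP plus the class's median, give or take 1.1 kcal/mol, is what to expect at B3LYP-D3(BJ)/def2-TZVP: it held in eight of ten or more of these steps.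

For this step the sum is 6.9 kcal/mol and the barrier at B3LYP-D3(BJ)/def2-TZVP 9.2 kcal/mol: 2.3 kcal/mol apart, outside the allowance.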